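`Fc1cc(F)cc(/[CH:4]=[CH:9]\[CH2:8][SiH3:1])c1`

Si1-C4 forms and Si1-C8 breaks: silicon starts on C8 and ends on C4, at the other end of a three-carbon chain. In the same step C8-C9 rises to a double bond and C9-C4 drops to a single bond. The whole thing with labels: `Fc1cc(F)cc(/[CH:4]=[CH:9]\[CH2:8][SiH3:1])c1>>Fc1cc(F)cc([C@@H:4]([CH:9]=[CH2:8])[SiH3:1])c1`.

Reactant first. It is `Fc1cc(F)cc(/C=C\C[SiH3])c1`, and the labelled form, `Fc1cc(F)cc(/[CH:4]=[CH:9]\[CH2:8][SiH3:1])c1`, is the one to keep next to these notes. Reading along the chain: C4 carries one hydrogen and the aryl ring, C9 carries one hydrogen, and C8 carries two hydrogens and the silyl group. The double bond sits between C4 and C9 and is drawn cis, with the aryl ring on C4 and the carbon C8 on C9 on the same side of it. The aryl ring is a benzene ring with two fluorines, each meta to the ring carbon joined to C4. Silicon carries three hydrogens and has C8 as its one carbon neighbour.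

Product: `C=C[C@@H]([SiH3])c1cc(F)cc(F)c1`, labelled `Fc1cc(F)cc([C@@H:4]([CH:9]=[CH2:8])[SiH3:1])c1`. Here C4 holds four different groups: one hydrogen, the aryl ring, the silyl group, and a vinyl group made of C9 and C8. So C4 is a stereocentre, drawn as one enantiomer, and the reactant has none. C9 keeps its one hydrogen, and C8 keeps its two and is now the methylene end of a terminal double bond. Where the groups land: the aryl ring stays on C4 with both fluorines in their places, and the three hydrogens on silicon travel with it to C4. Reactant and product are isomers, with the same atoms in both.

As drawn, this reaction is a 1,3-silyl shift of an allylsilane; a card of that class is counted over 33 such reactions that we have computed ourselves, each with a path that joins its two ends; all of them start from an (E)- or (Z)-3-substituted allylsilane with three hydrogens on silicon, an (E)-3-substituted allyldimethylsilane, or an (E)-crotylsilane with two hydrogens and an aryl or tert-butyl group on silicon; of this reaction the same holds, and the card was counted without it. At ωB97M-V/def2-TZVP//B3LYP-D3(BJ)/def2-SVP in the gas phase, all energies are electronic; a barrier counts from the minimum at the reactant end of the path. The card's median barrier, 47.1 kcal/mol, serves as the estimate for this reaction; eight of ten of the card's barriers lie between 45.4 kcal/mol and 49.9 kcal/mol. The card's test on itself: each member is left out in turn and given the median of the others; the mean absolute error is 1.8 kcal/mol, and 76% of the estimates lie within two kcal/mol. For this reaction the calculation gives a barrier of 47.1 kcal/mol. Against the card's middle eight tenths this barrier lies inside the span. The estimate came out exactly right, to the tenth; the card's mean error is 1.8 kcal/mol. At the saddle point, Si1-C4: between 2.29 Å and 2.40 Å in eight of ten of the card's reactions, 2.36 Å in their median, which is the estimate, 2.40 Å in the calculation, 0.04 Å apart; Si1-C8: between 2.33 Å and 2.49 Å in eight of ten of the card's reactions, 2.37 Å in their median, which is the estimate, 2.42 Å in the calculation, 0.05 Å apart. As judged by how far its bonds have changed, the saddle point is central.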